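`O=[S@@:4]1[O:5][CH2:6][CH:1]=[CH:9][C@H:2]1C1CCC1`

We have two bonds to break on this board, C2-S4 and C6-O5, and the whole change is written as `O=[S@@:4]1[O:5][CH2:6][CH:1]=[CH:9][C@H:2]1C1CCC1>>O=[S:4]=[O:5].C1CC(/[CH:2]=[CH:9]/[CH:1]=[CH2:6])C1`. As drawn, from left to right, this step is a retro-hetero-Diels-Alder loss of sulfur dioxide from a sultine to a diene.

Let us walk round the ring as drawn. It has six atoms: S4, O5, C6, C1, C9 and C2. S4 carries a further oxygen outside the ring, and C2 carries the cyclobutyl group, a four-membered carbon ring that stays intact on the right-hand side. C1 and C9 share the one carbon-carbon double bond of the six-membered ring. On the right-hand side S4 and O5 sit in `O=S=O`, and the chain C2, C9, C1, C6 stands as the diene `[CH2:6]=[CH:1]/[CH:9]=[CH:2]/C1CCC1`, with the cyclobutyl group still on C2.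

Reading the drawing, C2-C9 rises to a double bond, C1-C6 rises to a double bond, and C9-C1 drops to a single bond. O5-S4 rises to a double bond in the sulfur dioxide. C2 gives up its bond to sulfur and C6 gives up its bond to oxygen. The drawing holds no bond between atoms that stand unbonded on the left.

What is open are the heights and the distances along the path, and we take them one question at a time. We fix our terms: the level is B3LYP-D3(BJ)/def2-SVP in the gas phase and the energies are given in electronic energy, unless something else is named; a barrier is counted from the minimum at the reactant end of the path. For the bonds, the bond orders are of Wiberg's kind, in the IAO basis.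

What do C2-S4 and C6-O5 look like at the middle of the stretch? At 50% of the stretch of the path in which the bonds change the electronic energy at B3LYP-D3(BJ)/def2-SVP in the gas phase is 19.7 kcal/mol above the minimum at the reactant end of the path, with C2-S4 at 2.37 Å (bond order 0.41), C6-O5 at 1.86 Å (0.50).

Where does the transition state lie? The transition state lies at 52% of the stretch of the path in which the bonds change.

How far have the bond changes come there? Judged by how far the bond changes have come at the transition state, 56% on average (under 40% early, over 60% late), the transition state is central; the per cent of the stretch says where it lies on the way, which is another measure.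

How high is that transition state? We read a barrier in electronic energy above the minimum at the reactant end of the path at B3LYP-D3(BJ)/def2-SVP in the gas phase that comes to 20.0 kcal/mol. Beside it stands a barrier in electronic energy above the minimum at the reactant end of the path at ωB97M-V/def2-TZVP//B3LYP-D3(BJ)/def2-SVP in the gas phase that comes to 26.5 kcal/mol.

What do C2-S4 and C6-O5 look like past the transition state? At 77% of the stretch of the path in which the bonds change the electronic energy at B3LYP-D3(BJ)/def2-SVP in the gas phase is 14.3 kcal/mol above the minimum at the reactant end of the path, with C2-S4 at 2.59 Å (bond order 0.17), C6-O5 at 2.35 Å (0.11).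

At 77% of that stretch the path is not yet at its end: the energy there lies 6.4 kcal/mol above the minimum at the product end of the path. The calculation gives a reaction energy in electronic energy between the minima at the two ends of the path at B3LYP-D3(BJ)/def2-SVP in the gas phase that comes to 7.9 kcal/mol.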